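Look at `C[N-:6][N+:3]#[C:9]c1ccccc1.C[C:2]#[CH:1]>>C[n:6]1[n:3][c:9](-c2ccccc2)[c:2](C)[cH:1]1` and name the bonds yourself: C9-C2 and N6-C1 have to be made, and no bond has to be broken outright. As drawn, from left to right, this step is a 1,3-dipolar cycloaddition of a nitrile imine to an alkyne. What is each molecule? The nitrile imine `C[N-:6][N+:3]#[C:9]c1ccccc1` is an open chain: N6 carries a methyl group and the formal negative charge, N3 carries the formal positive charge and stands between N6 and C9, and C9 carries a phenyl ring, with a triple bond drawn between N3 and C9. The alkyne `[CH:1]#[C:2]C` is propyne: C2 bears a methyl group, C1 bears a hydrogen, and a triple bond joins the two. Which alkyne carbon goes to which end of the chain? The methyl-bearing C2 meets the phenyl-bearing C9, and C1 meets N6. And what comes out? You get the pyrazole `C[c:2]1[cH:1][n:6](C)[n:3][c:9]1-c1ccccc1`, a new five-membered ring of N6, N3, C9, C2 and C1, with no formal charges on it. Counted from the complex of the two partners: electronic energies, gas phase, geometries from B3LYP-D3(BJ)/def2-SVP throughout. At B3LYP/def2-SVP this step's barrier is 13.0 kcal/mol, at B3LYP-D3(BJ)/def2-SVP 12.1 kcal/mol: a move by -0.9 kcal/mol. That move has a median of -1.9 kcal/mol in its class (121 steps computed alike) and runs from -2.8 kcal/mol to 0.0 kcal/mol in eight of ten: this step lies inside that span. Take the barrier at B3LYP/def2-SVP of a next step computed alike and add the median of its class; the barrier at B3LYP-D3(BJ)/def2-SVP should lie within 1.9 kcal/mol of that: in eight of ten cases or more a counted step stayed within the allowance. By themselves this step's two barriers differ by 0.9 kcal/mol; the sum with the median, 11.1 kcal/mol, is 1.0 kcal/mol off, within the allowance; on this step the median added makes the miss larger, not smaller. This step is one of the 121 steps counted.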